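The reaction `C=C[C:9]#[N+:6][O-:3].COC[C:1]#[CH:2]>>C=C[c:9]1[n:6][o:3][c:1](COC)[cH:2]1` has to make two new bonds, C9-C2 and O3-C1, and has to take C9-N6 and C2-C1 each from a triple bond to a double bond. The first molecule is a nitrile oxide, a chain of three atoms: C9 is triply bonded to N6, which carries a formal positive charge, and N6 is singly bonded to O3, which carries a formal negative charge. A vinyl group sits on C9, the carbon end of this chain, while O3 at the other end bears no substituent. The second molecule is a terminal alkyne that is an ether as well: C2 carries one hydrogen, and C1 carries a methoxymethyl group, attached through its methylene carbon, so the ether oxygen stands one carbon away from C1. The product is a neutral ring of five atoms, closed in the sequence C9, N6, O3, C1, C2, with both formal charges gone; in this ring C9 bears the vinyl group, C1 the methoxymethyl group and C2 its hydrogen.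

We have computed 42 reactions of this reaction's class ourselves and counted them into a card (the numbers of one class's reactions, counted together); as drawn, each of them is a 1,3-dipolar cycloaddition of a nitrile oxide to an alkyne; they all pair a nitrile oxide with a terminal alkyne; the card takes, of each reaction, the path that bonds the substituted carbon of the alkyne to the oxygen end of the dipole. At ωB97M-V/def2-TZVP//B3LYP-D3(BJ)/def2-SVP in the gas phase, all energies are electronic; a barrier counts from the separated molecules. Eight of ten barriers of the card lie between 8.6 kcal/mol and 14.7 kcal/mol; the median is 11.2 kcal/mol. Tried on its own members, each left out in turn, the median of the others misses the calculated barrier by 2.3 kcal/mol on the mean; 50% of these estimates lie within two kcal/mol. Made without this reaction, the estimate is 11.1 kcal/mol. This reaction's calculated barrier is 13.8 kcal/mol. The range of eight in ten of the card's barriers has this one inside it. The estimate is 2.7 kcal/mol too low; this miss is about as large as the card's mean error, 2.3 kcal/mol. At the saddle point, in eight of ten of the card's reactions C9-C2 measures between 2.10 Å and 2.21 Å; the card's estimate is 2.16 Å, the calculated length 2.20 Å; in eight of ten of the card's reactions O3-C1 measures between 2.39 Å and 3.02 Å; the card's estimate is 2.68 Å, the calculated length 2.41 Å.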